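The bonds to be made and broken are read from `C[B:7](C)[C@@H:3]1[CH:2]=[CH:8][CH:4]=[C:5]1C(F)(F)F>>C[B:7](C)[C@H:2]1[CH:3]=[C:5](C(F)(F)F)[CH:4]=[CH:8]1`: B7-C2 is made and B7-C3 is broken.

The step drawn here, read from left to right, is a [1,5]-sigmatropic shift of a boryl group around a cyclopentadiene ring.

What is the reactant? The molecule `C[B:7](C)[C@@H:3]1[CH:2]=[CH:8][CH:4]=[C:5]1C(F)(F)F` is a five-membered carbon ring, and its atoms run C3, C2, C8, C4, C5 and back to C3. C3 is the one ring atom that carries no double bond. It bears a hydrogen and the boron atom B7, and it is a stereocentre as drawn. The two double bonds of the ring are C2-C8 and C4-C5.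

What sits at the boron? B7 bears two methyl groups, and its third bond goes to the ring. It has three bonds in both structures, and neither structure carries a formal charge.

What sits at the two neighbours of C3? C2 bears a hydrogen, and C5 bears the trifluoromethyl group. C8 and C4, the two remaining ring atoms, each bear a hydrogen. B7 ends on C2, and C5 bears boron in neither structure.

Which other bonds of the ring change? C2-C8 drops to a single bond, and C4-C5 drops to a single bond. C3-C5 rises to a double bond, and C8-C4 rises to a double bond. These changes belong to the same step as the exchange of B7-C3 for B7-C2.

What is new in the product? The molecule `C[B:7](C)[C@@H:2]1[CH:8]=[CH:4][C:5](C(F)(F)F)=[CH:3]1` is an isomer of the reactant with a new pair of ring double bonds, C3-C5 and C8-C4. C2 is now the stereocentre, bearing a hydrogen and B7, and C3 bears a hydrogen and stands between C2 and C5.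

In this class one molecule passes through the saddle point; level, geometries and harmonic frequencies: B3LYP-D3(BJ)/def2-SVP; an ideal gas, 298.15 K, 1 atm; barriers count from the reactant at its lowest located minimum.

Added here are the changes in zero-point energy and thermal enthalpy and the entropy term, which is minus the temperature times the change in entropy.

6.6 kcal/mol in electronic energy, 7.4 kcal/mol in free energy: a correction of +0.8 kcal/mol.

One molecule keeps its translation and nearly all its rotation: the entropy term alone comes to +1.5 kcal/mol.

46 reactions of the class are counted: their median correction is +0.8 kcal/mol, and four of five run from +0.3 kcal/mol to +1.2 kcal/mol; here it lies inside that range.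

Adding 0.8 kcal/mol to the electronic barrier of each of these reactions gave the one in free energy to within 0.5 kcal/mol in at least four cases in five: the margin to keep.

Here: 6.6 kcal/mol plus 0.8 kcal/mol makes 7.4 kcal/mol, against 7.4 kcal/mol computed: 0.0 kcal/mol apart, inside the margin.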